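Notes on this pair, for later. The three-nitrogen partner is `CC(=O)[N-:7]/[N+:8](C)=[N:6]/C`. N7 at one end carries the acetyl group and the formal negative charge. N8 in the middle carries a methyl group and the formal positive charge. N6 at the other end carries a methyl group and is double-bonded to N8. The other partner is `COC[C:2]#[CH:5]`. C2 bears the methoxymethyl group through its methylene carbon, and C5 is the bare terminal carbon with one hydrogen on it. So the two ends of the nitrogen chain differ, the two ends of the triple bond differ, and there are two ways of joining them.

Path 1 is `CC(=O)[N-:7]/[N+:8](C)=[N:6]/C.COC[C:2]#[CH:5]>>COC[C:2]1=[CH:5][N:6](C)[N:8](C)[N:7]1C(C)=O`. Here N6-C5 forms and N7-C2 forms, giving `COC[C:2]1=[CH:5][N:6](C)[N:8](C)[N:7]1C(C)=O`, with the acetyl-bearing N7 bonded to the carbon that bears the methoxymethyl group. Path 2 is `CC(=O)[N-:7]/[N+:8](C)=[N:6]/C.COC[C:2]#[CH:5]>>COC[C:2]1=[CH:5][N:7](C(C)=O)[N:8](C)[N:6]1C`. Here N6-C2 forms and N7-C5 forms, giving `COC[C:2]1=[CH:5][N:7](C(C)=O)[N:8](C)[N:6]1C`, with the acetyl-bearing N7 bonded to the terminal carbon. Each product has a five-membered ring of three nitrogens and two carbons. As drawn, N6-N8 drops to a single bond on both paths, and the triple bond between C2 and C5 becomes a ring double bond.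

The forecaster reasoned that the acetyl group would pull the lone pair of N7 into the carbonyl, and that N6 would be the better nucleophile. It reasoned that the methoxymethyl group would make C5 the more electrophilic carbon, and that C5 would be the more open site as well. The forecaster thought that path 2 would be a mismatch on both counts. The forecaster expected that path 1 would have the lower barrier. It guessed a size for the gap too.

The setting, unless another is named: electronic energy, ωB97M-V/def2-TZVP//B3LYP-D3(BJ)/def2-SVP, the gas phase, with a barrier measured from the separated molecules. On the order of the two barriers, the blind forecast that path 1 would have the lower barrier holds: the barrier in electronic energy above the separated molecules at ωB97M-V/def2-TZVP//B3LYP-D3(BJ)/def2-SVP in the gas phase on path 2, 13.7 kcal/mol, is higher than that on path 1, 8.9 kcal/mol. The blind forecast of 2.0 kcal/mol for the gap by which path 1 would lie below the other, both barriers taken in electronic energy above the separated molecules at ωB97M-V/def2-TZVP//B3LYP-D3(BJ)/def2-SVP in the gas phase, came out 2.8 kcal/mol too small.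

Now the two saddle points. The bond orders are of Wiberg's kind, in the IAO basis and the charges are IAO charges, at B3LYP-D3(BJ)/def2-SVP. The reacting atoms form a ring of five atoms at the transition state of path 1. For its two new bonds, N6-C5 at the transition state of path 1, 2.11 Å, is shorter than N7-C2, 2.26 Å. Path 2 has its own pair of new bonds: N6-C2 at the transition state of path 2, 2.24 Å, is longer than N7-C5, 2.08 Å. The transition state is early in both paths.

With both saddle points in hand, the two barriers can be set side by side. Path 1 is favoured over path 2, of the paths computed, and the barrier in electronic energy above the separated molecules at ωB97M-V/def2-TZVP//B3LYP-D3(BJ)/def2-SVP in the gas phase of path 1 lies 4.8 kcal/mol below that of path 2. For the geometry step itself, the barrier in electronic energy above the separated molecules at B3LYP-D3(BJ)/def2-SVP in the gas phase on path 1, 2.7 kcal/mol, is lower than that on path 2, 6.9 kcal/mol. The two products come next. On the product side, the reaction energy in electronic energy between the separate, relaxed molecules of the two sides at ωB97M-V/def2-TZVP//B3LYP-D3(BJ)/def2-SVP in the gas phase on path 2, -65.1 kcal/mol, is higher than that on path 1, -66.3 kcal/mol.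

Then the charges at the saddle points, starting at the methyl end of the nitrogen chain. The charge on N6 at the transition state of path 1, -0.20 e, is more negative than that at the transition state of path 2, -0.17 e. On the terminal carbon C5, path 1 shows a charge of -0.23 e on C5 at the transition state of path 1, and path 2 shows a charge of -0.18 e on C5 at the transition state of path 2. C2 carries a charge of -0.02 e on C2 at the transition state of path 1 on path 1 and a charge of -0.07 e on C2 at the transition state of path 2 on path 2. The acetyl end is N7. The charge on N7 at the transition state of path 2, -0.22 e, is more positive than that at the transition state of path 1, -0.27 e. Does the charge on N7 at the transition state go with the barrier in this pair?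

In this pair the lower barrier in electronic energy above the separated molecules at ωB97M-V/def2-TZVP//B3LYP-D3(BJ)/def2-SVP in the gas phase goes with the more negative charge on N7 at the transition state.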